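`CC(=O)O/[CH:2]=[CH:6]/[CH:3]=[CH2:5].C[C:4](c1ccco1)=[S:7]>>CC(=O)O[C@H:2]1[CH:6]=[CH:3][CH2:5][C@:4](C)(c2ccco2)[S:7]1`

`CC(=O)O/[CH:2]=[CH:6]/[CH:3]=[CH2:5].C[C:4](c1ccccc1)=[S:7]>>CC(=O)O[C@H:2]1[CH:6]=[CH:3][CH2:5][C@:4](C)(c2ccccc2)[S:7]1`

One class holds both reactions shown: taken from left to right as drawn, either one is a hetero-Diels-Alder reaction of a diene with a thiocarbonyl compound.

One group separates the two reactions: the 2-furyl member has a 2-furyl ring on C4, and the phenyl member has a phenyl ring there. On the left-hand side of either member stand two separate molecules. One is common to both: an open chain of four carbons, C2, C6, C3 and C5, with double bonds between C2 and C6 and between C3 and C5, an acetate group on C2 and a terminal methylene at C5. The other is the thiocarbonyl compound, in which C4 is double-bonded to S7 and bears a methyl group besides the varied ring. On the right-hand side stands one molecule, a six-membered ring that runs C2, C6, C3, C5, C4, S7 and back to C2. That ring contains two bonds absent from the left-hand side: C5-C4 is a new bond, and C2-S7 is a new bond. Three double bonds of the left-hand side are gone: C6-C2 drops to a single bond, C5-C3 drops to a single bond, and C4-S7 drops to a single bond. C3-C6 rises to a double bond. On the left-hand side the varied ring sits on the carbon of C4-S7; on the right-hand side it sits on the ring carbon bonded to S7, C5 and the methyl group. On either side it stands directly on an atom whose bonds change.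

Reaction energies are ranked with their signs, the more negative being the lower, and not ranked at 1.0 kcal/mol or less apart; the structures of reactants and products were optimised once, in the gas phase, and both media use them; right-hand side less left-hand side, taken between the separate, relaxed molecules of the two sides: that is either member's reaction energy; the four reaction energies are electronic energies, computed at B3LYP-D3(BJ)/def2-SVP.

In the gas phase the 2-furyl member shows a reaction energy of -28.4 kcal/mol, the phenyl member one of -31.8 kcal/mol; the difference comes to 3.4 kcal/mol, and the lower value belongs to the phenyl member.

For the reaction energy in a conductor-like polarizable continuum model of toluene the calculation returns -27.3 kcal/mol for the 2-furyl member and -31.1 kcal/mol for the phenyl member: the phenyl member is lower in reaction energy by 3.8 kcal/mol.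

The difference, the phenyl member's reaction energy less the 2-furyl member's, is itself a reaction energy: that of a formal exchange, the phenyl member's reaction run forwards and the 2-furyl member's run backwards.

Between the gas phase and the conductor-like model of toluene the shifts in reaction energy are +1.1 kcal/mol for the 2-furyl member, +0.7 kcal/mol for the phenyl member; the difference was -3.4 kcal/mol and becomes -3.8 kcal/mol: a change of 0.4 kcal/mol.

In this class, where 32 pairs of 54 reactions are counted, the median sizes are 0.8 kcal/mol for the shift of a reaction energy and 0.1 kcal/mol for the change of a difference; in eight pairs out of ten the change stays at 0.3 kcal/mol or less; a lower member is named in the gas phase in 26 pairs; in the conductor-like model of toluene that member stays lower in 26, gives way in none, and the call is too close in none; this pair was itself counted for the class.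

In the case of one more pair from this class, the difference in the conductor-like model of toluene can be put equal to the one in the gas phase, a rule that is off by 0.3 kcal/mol or less eight times out of ten; of the 26 ranked pairs the ranking survives in 26; one reaction energy alone shifts by 0.8 kcal/mol in the median, at least double the 0.1 kcal/mol of a difference; agreement between the two settings is counted; the accuracy of the continuum model is a separate matter.

In this pair the difference changes by 0.4 kcal/mol, outside the rule's 0.3 kcal/mol; in the gas phase as in the conductor-like model of toluene, the lower reaction energy belongs to the phenyl member.

How often such an estimate holds was counted on some computed cases of the class; for further cases it may hold less often.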